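What can the drawings tell before any energy is known? The first reaction is `CC[N+:8](=[CH2:9])[O-:6].COC(OC)[C:4]#[CH:3]>>CC[N:8]1[CH2:9][C:4](C(OC)OC)=[CH:3][O:6]1`, and the second is `CC[N+:8](=[CH2:9])[O-:6].N#Cc1cccc([C:4]#[CH:3])c1>>CC[N:8]1[CH2:9][C:4](c2cccc(C#N)c2)=[CH:3][O:6]1`. Both start from the same partner, `[CH2:9]=[N+:8]([O-:6])CC`. Two bonds form in each, C9-C4 and O6-C3, and a five-membered ring closes. What differs? Only the group on C4, the atom that takes the new bond C9-C4. In `[CH:3]#[C:4]C(OC)OC` that group is dimethoxymethyl, and in `[CH:3]#[C:4]c1cccc(C#N)c1` it is 3-cyanophenyl. C3, the neighbour of C4, carries a hydrogen in both alkynes.

What would one expect from these structures alone? The forecaster reasoned that the 3-cyanophenyl ring would conjugate with the triple bond and lower the empty orbital of the alkyne. It argued that the cyano group should strengthen that withdrawing effect. A more electron-poor alkyne was thought to meet the nitrone with a smaller orbital gap. The dimethoxymethyl group was expected to withdraw only inductively and to offer no conjugation. The forecaster concluded that the 3-cyanophenyl member would have the lower barrier and guessed a figure for the gap.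

Energies are given in electronic energy at ωB97M-V/def2-TZVP//B3LYP-D3(BJ)/def2-SVP in the gas phase and a barrier is counted from the separated molecules, unless something else is named. On the order of the two members, the blind forecast that the 3-cyanophenyl member would have the lower barrier does not hold: the barrier in electronic energy above the separated molecules at ωB97M-V/def2-TZVP//B3LYP-D3(BJ)/def2-SVP in the gas phase for the dimethoxymethyl member, 10.7 kcal/mol, is lower than that for the 3-cyanophenyl member, 13.1 kcal/mol. The blind forecast of 2.0 kcal/mol for the gap by which the 3-cyanophenyl member would lie below the other, both barriers taken in electronic energy above the separated molecules at ωB97M-V/def2-TZVP//B3LYP-D3(BJ)/def2-SVP in the gas phase, came out 4.4 kcal/mol too large. How large is the step from one member to the other? In the calculation, the barrier in electronic energy above the separated molecules at ωB97M-V/def2-TZVP//B3LYP-D3(BJ)/def2-SVP in the gas phase of the 3-cyanophenyl member lies 2.4 kcal/mol above that of the dimethoxymethyl member.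

What has to be looked at in the transition states? The group stands on C4, and the bond to ask about next is C9-C4. C9-C4 at the transition state of the dimethoxymethyl member, 2.18 Å, is shorter than that bond at the transition state of the 3-cyanophenyl member, 2.27 Å. What then of O6-C3, the bond that closes on the neighbour of C4? O6-C3 at the transition state of the dimethoxymethyl member, 2.09 Å, is longer than that bond at the transition state of the 3-cyanophenyl member, 1.96 Å. How far has each bond come? Charges are IAO charges and bond orders are Wiberg bond orders in the IAO basis, at B3LYP-D3(BJ)/def2-SVP. At the transition state of the dimethoxymethyl member, C9-C4 and O6-C3 are about equally far along, and the transition state is early in both members.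

Do the reacting atoms carry different charges? The atoms of the new carbon-oxygen bond come next. The charge on O6 at the transition state of the 3-cyanophenyl member, -0.40 e, is more positive than that at the transition state of the dimethoxymethyl member, -0.43 e, and the charge on C3 at the transition state of the 3-cyanophenyl member, -0.11 e, is more positive than that at the transition state of the dimethoxymethyl member, -0.15 e. On the atoms of the new carbon-carbon bond, the two members are about the same in the charge on C9 and the charge on C4, all at the transition state.

Where does each step end once the ring has closed? The reaction energy in electronic energy between the separate, relaxed molecules of the two sides at ωB97M-V/def2-TZVP//B3LYP-D3(BJ)/def2-SVP in the gas phase for the dimethoxymethyl member, -52.2 kcal/mol, is lower than that for the 3-cyanophenyl member, -50.2 kcal/mol. Is the gap between the members tied to one level of theory? For comparison, the barrier in electronic energy above the separated molecules at B3LYP-D3(BJ)/def2-SVP in the gas phase for the 3-cyanophenyl member, 8.2 kcal/mol, is higher than that for the dimethoxymethyl member, 4.8 kcal/mol.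

Which distance at the transition state goes with the barrier in this pair?

In this pair the lower barrier in electronic energy above the separated molecules at ωB97M-V/def2-TZVP//B3LYP-D3(BJ)/def2-SVP in the gas phase goes with the longer O6-C3 distance at the transition state.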